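`O=C(C(F)(F)F)[C:5](=[CH2:8])[CH2:6][N:1]=[N+:2]=[N-:4]`

The carbonyl carbon of a trifluoroacetyl group sits directly on C5, the middle carbon of the allyl unit, and an azide sits on the neighbouring carbon C6 in `O=C(C(F)(F)F)[C:5](=[CH2:8])[CH2:6][N:1]=[N+:2]=[N-:4]>>O=C(C(F)(F)F)[C:5]([CH2:8][N:4]=[N+:2]=[N-:1])=[CH2:6]`. As drawn, from left to right, this step is a [3,3]-sigmatropic shift of an allylic azide (Winstein rearrangement). The molecules on the two sides of this step are the same, though atoms have changed places: the step is degenerate. On the left, C5 is joined by a double bond to C8 and by a single bond to C6, and C5 carries no hydrogen. C6 and C8 are methylene carbons, each with two hydrogens as drawn. The azide is a chain of three nitrogens bound to C6 through N1, with N2 in the middle bearing the formal plus charge and N4 at the free end bearing the formal minus charge. N4-C8 forms, joining the free end of the azide to the outer carbon of the alkene. N1-C6 breaks, and N1 becomes the new free end, now bearing the formal minus charge. C6-C5 rises to a double bond, and C5-C8 drops to a single bond. Every barrier is taken from the reactant at its lowest located minimum; all barriers rest on electronic energies from B3LYP-D3(BJ)/def2-SVP; a solvent model enters by single points alone, on the geometries optimised in the gas phase. This step's barrier is 26.3 kcal/mol in the gas phase and 25.8 kcal/mol in a conductor-like polarizable continuum model of toluene, a shift of -0.5 kcal/mol with the change of medium. Looking at all 140 counted steps of this class, this change of medium moves the barrier by -0.9 kcal/mol in the median; -1.4 kcal/mol to -0.4 kcal/mol covers eight of ten steps; this step belongs to those counted and lies within that span. With a further step of the class in view, the barrier in the conductor-like model of toluene is estimated as the one in the gas phase less 0.9 kcal/mol, plus or minus 0.5 kcal/mol (so far does the span reach from its median); the margin speaks of the shift alone and leaves open whether the continuum model is right; at 0.5 kcal/mol the margin is over half of the median's 0.9 kcal/mol: the rule says which way the barrier shifts rather than how far. On the present step 26.3 kcal/mol less 0.9 kcal/mol comes out at 25.4 kcal/mol, while the conductor-like model of toluene gives 25.8 kcal/mol, a distance of 0.4 kcal/mol, inside the margin; without the 0.9 kcal/mol of the rule the gap is 0.5 kcal/mol.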